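How high is the barrier of the step `CS(=O)(=O)[N:3]=[N+:7]=[N-:4].O=C(C1CC1)[CH:5]=[CH2:9]>>CS(=O)(=O)[N:3]1[N:7]=[N:4][C@H:5](C(=O)C2CC2)[CH2:9]1`, and which different numbers can correctly be quoted for it?

Two bonds have to be made: N3-C9 forms and N4-C5 forms. No bond is lost outright in the drawing, but C9-C5 drops to a single bond and N3-N7 drops to a single bond. N3 carries the methylsulfonyl group, C9 is the methylene end of the alkene, and C5 carries the carbonyl group with its three-membered ring. The formal charges on N7 and N4 of the azide are gone in the product, which holds a five-membered ring of N3, N7, N4, C5 and C9. The step drawn here, read from left to right, is a 1,3-dipolar cycloaddition of an azide to an alkene.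

Four questions are open. From which starting point is the barrier counted? How far does its number move from level to level on the same structures? What does a continuum solvent do to it? And where does the step lead?

An energy now needs a convention: the level is ωB97M-V/def2-TZVP//B3LYP-D3(BJ)/def2-SVP in the gas phase, the energies are given in electronic energy and a barrier is counted from the separated molecules, unless something else is named. On that convention the calculation gives the step a barrier of 14.0 kcal/mol at ωB97M-V/def2-TZVP//B3LYP-D3(BJ)/def2-SVP in the gas phase, in electronic energy, above the separated molecules.

The two partners also form a complex, and this minimum at the reactant end of the path is a starting point of its own. The same saddle point then carries a barrier of 19.8 kcal/mol at ωB97M-V/def2-TZVP//B3LYP-D3(BJ)/def2-SVP in the gas phase, in electronic energy, above the complex of the two partners.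

How far apart do the two zeros lie for the level that supplied the geometries? Counted from the complex of the two partners the barrier in electronic energy at B3LYP-D3(BJ)/def2-SVP in the gas phase is 9.8 kcal/mol higher than counted from the separated molecules. Keep basis-set superposition in mind: with a double-zeta basis, partners that sit close use each other's basis functions, so the complex and the saddle point both come out a few kcal/mol too low relative to the separated molecules.

Next comes the level of theory, on geometries that stay the same throughout. Level after level on the same structures (the saddle point and the minima on both sides, from B3LYP-D3(BJ)/def2-SVP), the barrier in electronic energy above the separated molecules in the gas phase reads 6.6 kcal/mol at B3LYP-D3(BJ)/def2-SVP, 5.8 kcal/mol at B3LYP-D3(BJ)/6-31G(d), 12.2 kcal/mol at ωB97X-D/6-311+G(d,p), 16.1 kcal/mol at ωB97X-D/def2-TZVP and 14.0 kcal/mol at ωB97M-V/def2-TZVP.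

What does each other level do to the value of the level that made the geometries? With B3LYP-D3(BJ)/def2-SVP as the reference, B3LYP-D3(BJ)/6-31G(d)//B3LYP-D3(BJ)/def2-SVP moves the barrier, counted from the separated molecules, by no more than 0.8 kcal/mol, in electronic energy in the gas phase: the two values count as about the same. Turning to a further level, with B3LYP-D3(BJ)/def2-SVP as the reference, ωB97X-D/6-311+G(d,p)//B3LYP-D3(BJ)/def2-SVP gives a barrier, counted from the separated molecules, that is 5.6 kcal/mol higher, in electronic energy in the gas phase. Then, with B3LYP-D3(BJ)/def2-SVP as the reference, ωB97X-D/def2-TZVP//B3LYP-D3(BJ)/def2-SVP gives a barrier, counted from the separated molecules, that is 9.5 kcal/mol higher, in electronic energy in the gas phase.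

Two solvents remain, each treated by two continuum models. The first solvent comes in two forms: going from the gas phase to a conductor-like polarizable continuum model of acetonitrile at B3LYP-D3(BJ)/def2-SVP, in electronic energy, raises the barrier, counted from the separated molecules, by 3.5 kcal/mol, and going from the gas phase to the SMD (solvation model based on density) continuum model of acetonitrile at B3LYP-D3(BJ)/def2-SVP, in electronic energy, raises the barrier, counted from the separated molecules, by 1.9 kcal/mol. For the second solvent, going from the gas phase to a conductor-like polarizable continuum model of toluene at B3LYP-D3(BJ)/def2-SVP, in electronic energy, raises the barrier, counted from the separated molecules, by 1.9 kcal/mol, and going from the gas phase to the SMD (solvation model based on density) continuum model of toluene at B3LYP-D3(BJ)/def2-SVP, in electronic energy, moves the barrier, counted from the separated molecules, by 0.7 kcal/mol: the two values count as about the same.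

That leaves the question of where the step leads. The step shows a -16.6 kcal/mol reaction energy at B3LYP-D3(BJ)/def2-SVP in the gas phase, in electronic energy, between the minima at the two ends of the path. The path ends with a -22.9 kcal/mol reaction energy at ωB97M-V/def2-TZVP//B3LYP-D3(BJ)/def2-SVP in the gas phase, in electronic energy, between the minima at the two ends of the path.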